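`C[Si](C)(C)[C:1]1=[C:4](Cl)[CH2:9][S:8](=O)(=O)[CH2:7]1`

The question is what the group on C1 does to the barrier for loss of sulfur dioxide from a chlorinated five-membered ring sulfone, with trimethylsilyl in one reaction and tert-butyl in the other.

The two reactants are `C[Si](C)(C)[C:1]1=[C:4](Cl)[CH2:9][S:8](=O)(=O)[CH2:7]1` and `CC(C)(C)[C:1]1=[C:4](Cl)[CH2:9][S:8](=O)(=O)[CH2:7]1`. In each ring, S8 sits between the methylene carbons C7 and C9, C1 is joined to C7, and C4 is joined to C9. A double bond links C1 and C4, and C4 carries the chlorine. The bonds C7-S8 and C9-S8 break and sulfur dioxide leaves. C1-C7 and C9-C4 each rise to a double bond, while C4-C1 drops to a single bond. The varied group stands on C1, with C1 between it and C7, a carbon that loses its bond to S8.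

From these structures one would expect an indirect effect, passed on through C1. The forecaster reasoned that the trimethylsilyl group would sit farther from C1 because silicon would form longer bonds than carbon. It reasoned that a tert-butyl group held close to C1 would press on the emerging C7 methylene and on the chlorine. The forecaster thought that a silyl group on C1 would stabilise the partly formed diene slightly better than an alkyl group. Each effect should be small, and both should point the same way. The forecaster expected the trimethylsilyl member to have the lower barrier, and it guessed the size of the gap.

The level is ωB97M-V/def2-TZVP//B3LYP-D3(BJ)/def2-SVP in the gas phase and the energies are given in electronic energy, unless something else is named; a barrier is counted from the reactant at its lowest located minimum. The blind forecast that the trimethylsilyl member would have the lower barrier holds: the barrier in electronic energy above the reactant at its lowest located minimum at ωB97M-V/def2-TZVP//B3LYP-D3(BJ)/def2-SVP in the gas phase for the trimethylsilyl member, 34.9 kcal/mol, is lower than that for the tert-butyl member, 36.9 kcal/mol. As for the size of the gap, the blind forecast of 1.5 kcal/mol for the gap by which the trimethylsilyl member would lie below the other, both barriers taken in electronic energy above the reactant at its lowest located minimum at ωB97M-V/def2-TZVP//B3LYP-D3(BJ)/def2-SVP in the gas phase, came out 0.5 kcal/mol too small, which counts as a hit. Within this pair, the barrier in electronic energy above the reactant at its lowest located minimum at ωB97M-V/def2-TZVP//B3LYP-D3(BJ)/def2-SVP in the gas phase of the tert-butyl member lies 2.0 kcal/mol above that of the trimethylsilyl member.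

Next come the two transition states. The charges are IAO charges and the bond orders are of Wiberg's kind, in the IAO basis, at B3LYP-D3(BJ)/def2-SVP. The bond beside the varied group is C7-S8, and across the sulfur stands C9-S8. For these bonds and the atoms around them, the two members are about the same in the share of its change in bond order that C9-S8 has made, the share of its change in bond order that C7-S8 has made, the charge on C9, the charge on C7 and the charge on S8, all at the transition state. Within the tert-butyl member, C7-S8 is further along than C9-S8 at the transition state of the tert-butyl member. On the position along the path, the transition state is central in both members.

At the end of the step, the reaction energy in electronic energy between the separate, relaxed molecules of the two sides at ωB97M-V/def2-TZVP//B3LYP-D3(BJ)/def2-SVP in the gas phase for the tert-butyl member, 18.5 kcal/mol, is lower than that for the trimethylsilyl member, 19.8 kcal/mol. Set beside the barrier gap above, the barrier in electronic energy above the reactant at its lowest located minimum at B3LYP-D3(BJ)/def2-SVP in the gas phase for the tert-butyl member, 21.9 kcal/mol, is higher than that for the trimethylsilyl member, 20.1 kcal/mol.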